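`C[C:6]1=[CH:8][CH:3]=[CH:4]C1.CC(=O)OC[CH:1]=[O:2]`

One position changes in this series: the group on C1, the carbonyl carbon of the aldehyde. Four groups go there: acetoxymethyl, oxazol-2-yl, 1,3-dioxolan-2-yl and difluoromethyl. The partner is the methyl-bearing diene `CC1=CC=CC1` every time.

Drawn with labels, the reaction of the acetoxymethyl member runs `C[C:6]1=[CH:8][CH:3]=[CH:4]C1.CC(=O)OC[CH:1]=[O:2]>>CC(=O)OC[C@H:1]1[C@@H:4]2C[C@@:6](C)([CH:8]=[CH:3]2)[O:2]1`. The labels on the reacting atoms carry over to the other three members. Reading across the arrow, two bonds form. C4-C1 forms, joining one end of the diene to the aldehyde carbon. C6-O2 forms, joining the other end of the diene, the carbon with the methyl group, to the aldehyde oxygen. At the transition state the reacting atoms C1, O2, C6, C8, C3 and C4 form a ring of six atoms. In the drawing, C1-O2 drops to a single bond, C4-C3 drops to a single bond, C8-C6 drops to a single bond, and C3-C8 rises to a double bond. The product `CC(=O)OC[C@@H:1]1[O:2][C@:6]2(C)[CH:8]=[CH:3][C@H:4]1C2` keeps the acetoxymethyl group on C1, with C1 now bonded to O2 inside a ring.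

The varied group is bonded directly to C1, one of the reacting atoms, so the atom to look at is the one that joins the group to C1. In `CC(=O)OCC=O` that atom is a methylene carbon carrying the ester oxygen. In `O=Cc1ncco1` it is a carbon of a five-membered ring, bonded to a ring oxygen and doubly bonded to a ring nitrogen. In `O=CC1OCCO1` it is a carbon of a saturated five-membered ring, bonded to two ring oxygens and one hydrogen. In `O=CC(F)F` it is an open-chain carbon with two fluorines and one hydrogen.

A chemist can sort these two ways from the drawings alone. The oxazol-2-yl and 1,3-dioxolan-2-yl groups are rings, while the acetoxymethyl and difluoromethyl groups are open chains. Counting the atoms other than carbon and hydrogen on the joining carbon, acetoxymethyl has one and the other three groups have two.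

How high is the climb for each group? And which other quantity moves from group to group along with it?

Here the level is ωB97M-V/def2-TZVP//B3LYP-D3(BJ)/def2-SVP in the gas phase, energies are told in electronic energy and a barrier is measured from the separated molecules, save where something else is named. In the calculation, the barrier in electronic energy above the separated molecules at ωB97M-V/def2-TZVP//B3LYP-D3(BJ)/def2-SVP in the gas phase for the oxazol-2-yl member, 13.2 kcal/mol, is lower than that for the acetoxymethyl member, 14.9 kcal/mol. Among the remaining groups, the computed values start with a 10.4 kcal/mol barrier in electronic energy above the separated molecules at ωB97M-V/def2-TZVP//B3LYP-D3(BJ)/def2-SVP in the gas phase for the 1,3-dioxolan-2-yl member. Beside it stands a 9.4 kcal/mol barrier in electronic energy above the separated molecules at ωB97M-V/def2-TZVP//B3LYP-D3(BJ)/def2-SVP in the gas phase for the difluoromethyl member. The series as a whole covers a range of 5.5 kcal/mol between the lowest and the highest value of the barrier in electronic energy above the separated molecules at ωB97M-V/def2-TZVP//B3LYP-D3(BJ)/def2-SVP in the gas phase in the series.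

One quantity at a time, then, and the energy of the whole reaction comes first, from the separate reactants to the product. In rising order of the reaction energy in electronic energy between the separate, relaxed molecules of the two sides at ωB97M-V/def2-TZVP//B3LYP-D3(BJ)/def2-SVP in the gas phase: the difluoromethyl member, -21.2 kcal/mol; the 1,3-dioxolan-2-yl member, -18.3 kcal/mol; the acetoxymethyl member, -16.3 kcal/mol; the oxazol-2-yl member, -14.9 kcal/mol. Does the reaction energy go along with the barrier here? Among the four members, in four of the five pairs that differ in both, the lower barrier in electronic energy above the separated molecules at ωB97M-V/def2-TZVP//B3LYP-D3(BJ)/def2-SVP in the gas phase goes with the lower reaction energy between the separate, relaxed molecules of the two sides, in the other one with the higher.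

Now to the transition state itself. The charges are IAO charges and the bond orders are of Wiberg's kind, in the IAO basis, at B3LYP-D3(BJ)/def2-SVP. As for its place on the path, the transition state is central in all four members. Which of the two new bonds has come further at that point? At the transition state of the difluoromethyl member, C6-O2 is less advanced than C4-C1, and at the transition state of the acetoxymethyl member, C4-C1 is further along than C6-O2. The ring with two oxygens gets the same question: at the transition state of the 1,3-dioxolan-2-yl member, C4-C1 is further along than C6-O2. For the oxazol-2-yl member, C4-C1 has made 54% of its change in bond order at the transition state of the oxazol-2-yl member, and C6-O2 has made 39% of its change in bond order. The bond to compare across the remaining three groups is the carbon-oxygen one: C6-O2 has made 29% of its change in bond order at the transition state of the difluoromethyl member; C6-O2 has made 33% of its change in bond order at the transition state of the acetoxymethyl member; C6-O2 has made 26% of its change in bond order at the transition state of the 1,3-dioxolan-2-yl member. Does the share of C6-O2 go along with the barrier here? Among the four members, in three of the four pairs that differ in both, the lower barrier in electronic energy above the separated molecules at ωB97M-V/def2-TZVP//B3LYP-D3(BJ)/def2-SVP in the gas phase goes with the smaller share of its change in bond order that C6-O2 has made at the transition state, in the other one with the larger; in one further pair the barrier differs though that share does not.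

The charge on the carbonyl oxygen comes next. That oxygen is O2 in every member, and it takes up the new bond to C6. For the two ring groups, the calculation has O2 with a charge of -0.53 e at the transition state of the 1,3-dioxolan-2-yl member and O2 with a charge of -0.47 e at the transition state of the oxazol-2-yl member. The two open-chain groups carry O2 with a charge of -0.49 e at the transition state of the difluoromethyl member and O2 with a charge of -0.50 e at the transition state of the acetoxymethyl member. Does the charge on O2 go along with the barrier here? Among the four members, in two of the three pairs that differ in both, the lower barrier in electronic energy above the separated molecules at ωB97M-V/def2-TZVP//B3LYP-D3(BJ)/def2-SVP in the gas phase goes with the more negative charge on O2 at the transition state, in the other one with the less negative: the two do not go one way together; in two further pairs the barrier differs though that charge does not.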